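Which bonds have to be made and broken, label by label, in `O=[C:2]=[CH:8]/[CH:1]=[C:3](/c1ccc(F)cc1)[CH:6]=[CH2:9]>>O=[C:2]1[CH2:9][CH:6]=[C:3](c2ccc(F)cc2)[CH:1]=[CH:8]1`? As drawn, from left to right, this step is a six-electron ring closure of a dienylketene to a cyclohexa-2,4-dienone. The one bond to make is C2-C9, a carbon-carbon bond, and the drawing has no bond that breaks outright. On the left stands an open chain of six carbons, running C2, C8, C1, C3, C6, C9. C2 is the ketene carbon, with its oxygen on it and a double bond to C8. C9 is the methylene end of the vinyl group on C3. C3 also bears the para-fluorophenyl group, and the double bond C1-C3 is drawn with C8 and C6 on the same side of it. On the right stands a closed ring of six carbons, a cyclohexadienone carrying that fluorophenyl group. The ketone carbon of this ring is C2, and the methylene beside it is C9. Along the old chain the double bonds move over by one place. C2-C8 drops to a single bond, C1-C3 drops to a single bond and C6-C9 drops to a single bond. C8-C1 rises to a double bond and C3-C6 rises to a double bond.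

The geometries, the harmonic frequencies and the energies all come from one level, B3LYP-D3(BJ)/def2-SVP in the gas phase; throughout this class one molecule becomes another; both reaction energies are differences between the minima at the two ends of the path, product side less reactant side; free energies are for ideal gases at 298.15 K, each species at 1 atm. For this step the calculation gives a reaction energy of -28.4 kcal/mol in electronic energy and of -25.5 kcal/mol in free energy: its correction is +2.9 kcal/mol. The entropy term alone comes to +1.7 kcal/mol: as many molecules leave as entered, and what changes is mostly vibration; zero-point energy and thermal enthalpy make up the other +1.2 kcal/mol of the correction. Taking every class together, over 550 computed steps in which one molecule becomes another, none larger than 23 non-hydrogen atoms, the correction has a median of +0.7 kcal/mol, and four in five lie between -1.8 kcal/mol and +3.6 kcal/mol; for any such step of a class not counted here: add 0.7 kcal/mol to its electronic reaction energy; margin 2.9 kcal/mol. For the 67 steps counted in this class alone the correction has a median of +2.8 kcal/mol and spans +2.4 kcal/mol to +3.3 kcal/mol in four cases of five; this step's own correction lies inside that range. On a further step of the class the estimate of the reaction energy in free energy is its electronic reaction energy plus 2.8 kcal/mol, give or take 0.5 kcal/mol (how far that range reaches from its median); what the margin covers is the correction's spread, not the error of a reaction energy. On this step, by the count of molecules alone, -28.4 kcal/mol plus 0.7 kcal/mol gives -27.7 kcal/mol, 2.2 kcal/mol from the computed -25.5 kcal/mol: inside the count's margin of 2.9 kcal/mol. The class's rule on this step: -28.4 kcal/mol plus 2.8 kcal/mol gives -25.6 kcal/mol, 0.1 kcal/mol from the computed -25.5 kcal/mol, inside the class's margin of 0.5 kcal/mol; the nearer estimate is the class's.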